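I start with what is drawn. The dipole is `[O-:9][N+:3]#[C:5]c1cccc(Cl)c1`. Its carbon C5 hangs on a chlorophenyl ring and is tied to N3, and N3 carries O9 with the formal negative charge. The alkene partner is `[CH2:4]=[C:6](Cl)C=O`. C6 bears a chlorine and the aldehyde group. C4 is a plain methylene end.

Which bonds must change? C5-C6 forms. O9-C4 forms. That closes the five-membered ring of `O=C[C@@:6]1(Cl)[CH2:4][O:9][N:3]=[C:5]1c1cccc(Cl)c1`, where C6 ends up with four non-hydrogen neighbours. At the saddle point the reacting atoms form a ring of five atoms, with the enal s-cis.

Now the estimate from structures alone. The forecaster reasoned that the aldehyde next to the double bond should make the alkene a good partner for the dipole. It reasoned that the chloroaryl group would change little. The forecaster thought the quaternary carbon would add a little to the climb. For the reaction energy the forecaster argued that pi bonds would be traded for sigma bonds, so that the energy should come out strongly negative. It thought that the lost enal conjugation would take a little of that back.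

I need a convention before any energy: the level is ωB97M-V/def2-TZVP//B3LYP-D3(BJ)/def2-SVP in the gas phase and the energies are given in electronic energy, unless something else is named; a barrier is counted from the separated molecules. With that fixed, the saddle point gives an 11.3 kcal/mol barrier in electronic energy above the separated molecules at ωB97M-V/def2-TZVP//B3LYP-D3(BJ)/def2-SVP in the gas phase. On the height: the blind forecast of 12.0 kcal/mol for the barrier in electronic energy above the separated molecules at ωB97M-V/def2-TZVP//B3LYP-D3(BJ)/def2-SVP in the gas phase was 0.7 kcal/mol too high, which counts as a hit. The ring closure itself comes with a -45.0 kcal/mol reaction energy in electronic energy between the separate, relaxed molecules of the two sides at ωB97M-V/def2-TZVP//B3LYP-D3(BJ)/def2-SVP in the gas phase. The blind forecast of -45.0 kcal/mol for the reaction energy in electronic energy between the separate, relaxed molecules of the two sides at ωB97M-V/def2-TZVP//B3LYP-D3(BJ)/def2-SVP in the gas phase was exactly right, which counts as a hit.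

That is one way to quote the barrier. I go through the other kinds of energy for the same saddle point. Zero-point energy comes next: going from electronic energy to electronic energy with zero-point energy at B3LYP-D3(BJ)/def2-SVP in the gas phase moves the barrier, counted from the separated molecules, by 0.7 kcal/mol, which counts as about the same. Then the thermal terms: going from electronic energy to enthalpy at B3LYP-D3(BJ)/def2-SVP in the gas phase moves the barrier, counted from the separated molecules, by 0.3 kcal/mol, which counts as about the same.

Now the free energy. The free energy of activation is the difference in Gibbs energy between the saddle point and the starting molecules, which joins the enthalpy of activation with the temperature-weighted entropy of activation. For this pair, going from electronic energy to free energy (harmonic, 1 atm) at B3LYP-D3(BJ)/def2-SVP in the gas phase raises the barrier, counted from the separated molecules, by 13.5 kcal/mol. The harmonic number I commit to is a 24.8 kcal/mol barrier in free energy (harmonic, 1 atm) above the separated molecules at ωB97M-V/def2-TZVP//B3LYP-D3(BJ)/def2-SVP in the gas phase.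

The standard state is a choice too. Quoted otherwise, the same harmonic treatment yields a 22.9 kcal/mol barrier in free energy (harmonic, 1 M) above the separated molecules at ωB97M-V/def2-TZVP//B3LYP-D3(BJ)/def2-SVP in the gas phase.

What remains is the handling of the low modes. Treating them after Grimme leaves me with a 25.8 kcal/mol barrier in free energy (low modes after Grimme, 1 atm) above the separated molecules at ωB97M-V/def2-TZVP//B3LYP-D3(BJ)/def2-SVP in the gas phase.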